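`CC(C)O[C:8](=[CH2:5])[CH2:6][N+:7](C)(C)[O-:3]>>CC(C)O[C:8]([CH2:5][O:3][N:7](C)C)=[CH2:6]`

`CCC(=O)[C:8](=[CH2:5])[CH2:6][N+:7](C)(C)[O-:3]>>CCC(=O)[C:8]([CH2:5][O:3][N:7](C)C)=[CH2:6]`

The two reactions drawn here belong to one class: read from left to right, each is a [2,3]-Meisenheimer rearrangement of an allylic amine oxide.

Both reactions share one reacting core. Three carbons, C5, C8 and C6, form an allyl unit in each reactant, with C5 a methylene end double-bonded to C8 and C6 a methylene joined to C8 by a single bond. On C6 stands N7, a formally positive nitrogen that carries two methyl groups and O3, the formally negative oxygen. In the isopropoxy member and in the propanoyl member alike, the C5-O3 bond forms and the C6-N7 bond breaks in the same step, while C5-C8 drops to a single bond and C8-C6 rises to a double bond. The nitrogen-oxygen bond stays in place.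

The one group that is changed stands on C8. The isopropoxy member carries an isopropoxy group there, bonded through its oxygen, and the propanoyl member carries a propanoyl group, bonded through its carbonyl carbon. C8 is the middle atom of the allyl unit, directly next to C5 and to C6, the two carbons at which a bond forms and a bond breaks. Each product is a neutral molecule in which O3 bridges C5 and N7, N7 keeps its two methyl groups, and C6 is a methylene end on C8, which still bears the group.

Which barrier is the lower is said only for gaps over 1.0 kcal/mol; one set of geometries, from B3LYP-D3(BJ)/def2-SVP, serves both kinds of energy, and the harmonic frequencies come from there too; the level B3LYP-D3(BJ)/def2-SVP and the gas phase apply to every barrier here; both members' barriers are counted from the reactant at its lowest located minimum; the free energies are for 298.15 K, each molecule taken as an ideal gas at 1 atm.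

The isopropoxy member's barrier stands at 13.8 kcal/mol and the propanoyl member's at 10.0 kcal/mol in electronic energy; the gap is 3.8 kcal/mol, and the lower barrier is the propanoyl member's.

For the isopropoxy member the barrier in free energy is 13.1 kcal/mol, for the propanoyl member it is 9.6 kcal/mol; between the two lies a gap of 3.5 kcal/mol, the propanoyl member being the lower.

The barriers move by -0.7 kcal/mol for the isopropoxy member and by -0.4 kcal/mol for the propanoyl member between electronic energy and free energy; the propanoyl member's barrier less the isopropoxy member's makes a gap of -3.8 kcal/mol before the change and of -3.5 kcal/mol after, a move of 0.3 kcal/mol.

Across 196 counted pairs of 103 reactions in this class, a single barrier moves by a median of 1.2 kcal/mol, the gap of a pair by a median of 0.6 kcal/mol, signs left aside; eight of ten gaps stay within 1.0 kcal/mol; of the 110 pairs with a called gap in electronic energy the order is the same in free energy for 94, the other way round for none and too close to call for 16; the class's count takes in this pair too.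

Should a further pair of this class come up, carry the gap over from electronic energy to free energy unchanged and allow 1.0 kcal/mol, which covers eight cases of ten; a barrier by itself moves by 1.2 kcal/mol in the median, at least twice as far as a gap (0.6 kcal/mol); none of these numbers says how accurate the harmonic treatment is.

For this pair the gap's move is 0.3 kcal/mol: within the 1.0 kcal/mol that covers eight cases of ten; the pair's order holds: the propanoyl member has the lower barrier in electronic energy and in free energy.

How often such an estimate holds was counted on some computed cases of the class; for further cases it may hold less often.

On the same geometries the more reliable ωB97M-V/def2-TZVP gives electronic barriers of 27.2 kcal/mol for the isopropoxy member and 17.3 kcal/mol for the propanoyl member.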